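Reading the groups straight off the drawing: `C=[C:6]=[NH:1].NC[CH:5]([NH2:7])[CH3:4]>>C=[C:6]([NH2:1])[CH3:4].[H]/[N:7]=[CH:5]/CN`. On the left stands the parent ketenimine, and its central carbon C6 bears a terminal methylene on one side and N1 on the other; C6 carries no hydrogen of its own, and N1 carries one. Beside it stands a diamine. Its C5 is a methine carbon with three groups on it: the methyl carbon C4, the amino nitrogen N7 and an aminomethyl arm. N7 carries two hydrogens, and H7 is one of them. What is called its class here: steps of two public data sets, computed anew, whose bonds form, break and change in order between the same elements and in the same pattern as this one's.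

Comparing the two sides, the diamine gives up a methyl group and a hydrogen, and the ketenimine takes up both. Two bonds form: C4-C6 forms at the central carbon, and N1-H7 forms at the ketenimine nitrogen. Two bonds break: C5-C4 breaks at the methine carbon, and N7-H7 breaks at the amino nitrogen. C5-N7 rises to a double bond, and C6-N1 drops to a single bond. The terminal methylene on C6 and the aminomethyl arm on C5 hold no changing bond, and the same goes for the second amino group at the end of that arm. No atom in the drawn molecules bears a formal charge. At the saddle point the reacting atoms form a ring of six atoms, running C4, C5, N7, H7, N1, C6. One product is an enamine: C6 now bears the methyl group and an amino group beside its methylene, and N1 has two hydrogens. The other is an imine: C5 now bears one hydrogen and the aminomethyl arm, and N7 keeps one hydrogen.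

Electronic energies in the gas phase, barriers from the separated molecules; both levels on geometries from B3LYP-D3(BJ)/def2-SVP. Between B3LYP/def2-SVP and B3LYP-D3(BJ)/def2-SVP this step's barrier moves by -8.1 kcal/mol: from 78.5 kcal/mol to 70.4 kcal/mol. Among the 88 steps of its class computed alike the median move is -7.2 kcal/mol; between -8.4 kcal/mol and -5.7 kcal/mol lie eight of ten: this step lies inside that span. A next step of this class computed alike: its barrier at B3LYP/def2-SVP plus the class's median, give or take 1.5 kcal/mol, is what to expect at B3LYP-D3(BJ)/def2-SVP: it held in eight of ten or more of these steps. On this step itself 78.5 kcal/mol with the median added gives 71.3 kcal/mol, 0.9 kcal/mol from the 70.4 kcal/mol at B3LYP-D3(BJ)/def2-SVP: within that allowance; with nothing added the two barriers lie 8.1 kcal/mol apart; this step is one of the 88 steps counted.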